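`COC(=O)[N-:6][N+:9](C)=[CH2:1].N#CC[C:5]#[CH:4]>>COC(=O)[N:6]1[N:9](C)[CH2:1][CH:4]=[C:5]1CC#N`

`CCC(=O)[N-:6][N+:9](C)=[CH2:1].N#CC[C:5]#[CH:4]>>CCC(=O)[N:6]1[N:9](C)[CH2:1][CH:4]=[C:5]1CC#N`

The two reactions drawn here belong to one class: read from left to right, each is a 1,3-dipolar cycloaddition of an azomethine imine to an alkyne.

The methoxy member and the ethyl member share their alkyne, a terminal one whose C4 carries hydrogen and whose C5 carries a cyanomethyl group. Their dipoles share one core: a methylene carbon, C1, is doubly bonded to the positively charged N9, which bears a methyl group and is singly bonded to the negatively charged N6. In both reactions two bonds form, C1-C4 and N6-C5, and no bond breaks. The C1-N9 double bond drops to a single bond, and the C4-C5 triple bond becomes a double bond. The one change lies in the acyl group on N6. Its carbonyl carbon is bonded to N6 and carries a methoxy group in the methoxy member and an ethyl group in the ethyl member. The changed group thus stands on the atom next to N6, a reacting atom that gains a bond, and on no reacting atom itself. Each product is a five-membered ring of N6, N9, C1, C4 and C5, with a double bond between C4 and C5, the cyanomethyl group on C5, the methyl group on N9 and the acyl group on N6.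

The kind of energy and the medium stay the same throughout: electronic energy, in the gas phase; a barrier means, for both members, the height above the separated molecules; two barriers that lie 1.0 kcal/mol or less apart count as too close to call; each structure is the one optimised at B3LYP-D3(BJ)/def2-SVP, whatever the level of its energy. The methoxy member comes to a barrier of 6.5 kcal/mol at M06-2X/def2-TZVP, the ethyl member to one of 12.1 kcal/mol: the two lie 5.6 kcal/mol apart, and the methoxy member has the lower barrier. The methoxy member's barrier stands at 5.1 kcal/mol and the ethyl member's at 10.9 kcal/mol at ωB97M-V/def2-TZVP, a gap of 5.8 kcal/mol with the methoxy member as the lower. The methoxy member's barrier moves by -1.4 kcal/mol from M06-2X/def2-TZVP to ωB97M-V/def2-TZVP, the ethyl member's by -1.2 kcal/mol; with its sign, as the ethyl member's barrier less the methoxy member's, the gap reads +5.6 kcal/mol and then +5.8 kcal/mol: a move of 0.2 kcal/mol. With 79 pairs of 92 reactions of this class counted, the same change of level moves a barrier by 0.9 kcal/mol in the median and a pair's gap by 0.2 kcal/mol, sizes without sign; eight of ten gaps move by 0.3 kcal/mol or less; among the 59 pairs with a called gap at M06-2X/def2-TZVP the order is the same at ωB97M-V/def2-TZVP for 59, the other way round for none and too close to call for none; this pair is among those counted. When a further pair of the class is taken up, the gap at ωB97M-V/def2-TZVP is estimated as the gap at M06-2X/def2-TZVP, plus or minus 0.3 kcal/mol in eight cases of ten; against a gap's 0.2 kcal/mol, a barrier's own median move is 0.9 kcal/mol: twice as much or more; these numbers are on the change of level alone, not on how true either level is. This pair's own move of the gap, 0.2 kcal/mol, lies within the 0.3 kcal/mol of eight in ten; the order of the two holds, with the methoxy member the lower at M06-2X/def2-TZVP as at ωB97M-V/def2-TZVP.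

How often such an estimate holds was counted on some computed cases of the class; for further cases it may hold less often.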